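For the step `COC(=O)[C@]1(SC)C[C@H:2]2[CH:7]=[N:9][C@@H:5]1[N:1]=[N:6]2>>COC(=O)[C@]1(SC)C[CH:2]=[CH:7][N:9]=[CH:5]1.[N:6]#[N:1]`, which bonds change, along what path, and how high is the barrier?

The ester group and the methylthio group sit on one quaternary ring carbon, which is bonded to C5 and to a methylene group. C5 carries a hydrogen and is bonded to N1 and N9. C2 carries a hydrogen and is bonded to the methylene group, to N6 and to C7. C7 carries a hydrogen and is double-bonded to N9, and N1 and N6 are double-bonded to each other. Three bridges thus join C2 and C5: N6 with N1, C7 with N9, and the methylene group with the quaternary carbon. Read against the products, C2-N6 and N1-C5 break, and N1 and N6 leave as dinitrogen. The N6-N1 bond becomes a triple bond, C2-C7 rises to a double bond, C5-N9 rises to a double bond, and N9-C7 drops to a single bond. As drawn, from left to right, this step is a retro-Diels-Alder loss of dinitrogen from the bridged adduct of an azine and an alkene or allene.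

From the structures the forecaster expected the lone pair on N9 to feed the emptying orbital at C5 as N1-C5 stretches, a mistaken premise, since this imine lone pair lies in the plane of its bridge and is poorly aligned with that orbital. The forecaster reasoned that C2 would get no such help, with no heteroatom on it to donate. N1-C5 should therefore lengthen first, and C2-N6 should lag behind it. The forecaster reasoned that the same supposed donation would bring the barrier below that of an unactivated parent. With dinitrogen released, the step should be strongly exothermic, and the transition state should sit early. The path should run through its single transition state in one stage, with no intermediate.

Now follow the path from the reactant end. Unless the sentence names something else, read every energy as electronic energy at B3LYP-D3(BJ)/def2-SVP in the gas phase and every barrier as measured from the minimum at the reactant end of the path. By bond order is meant the Wiberg bond order in the IAO basis, by charge the IAO charge. The bonds to watch are C2-N6 and N1-C5. 4% into the stretch of the path in which the bonds change, the electronic energy at B3LYP-D3(BJ)/def2-SVP in the gas phase stands at 1.8 kcal/mol above the minimum at the reactant end of the path; C2-N6 is 1.61 Å long (bond order 0.84), N1-C5 is 1.60 Å long (0.84).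

Where does the transition state lie? The transition state comes at 25% of the stretch of the path in which the bonds change. At the transition state, C2-N6 and N1-C5 are about equally far along. The blind forecast that the transition state would be early holds: at the transition state the two breaking bonds stand, on average, at 36% of their change in bond order; under 40% counts as early and over 60% as late, so it is early; the per cent of the stretch measures something else, the place on the way.

Do C2-N6 and N1-C5 change one after the other or in the same motion? The blind forecast that N1-C5 would change before C2-N6 along the path does not hold: along the path C2-N6 and N1-C5 change together. C2-N6 reaches half of its change at 34% of the stretch of the path in which the bonds change, and N1-C5 reaches half of its change at 35% of that stretch. On the shape of the path, the blind forecast that the path would run in one stage holds: along the path the bonds change in one stage.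

How high is the climb? The calculation gives a barrier of 9.3 kcal/mol at ωB97M-V/def2-TZVP//B3LYP-D3(BJ)/def2-SVP in the gas phase, in electronic energy, above the minimum at the reactant end of the path. Beside it stands a barrier of 6.1 kcal/mol at B3LYP-D3(BJ)/def2-SVP in the gas phase, in electronic energy, above the minimum at the reactant end of the path. The blind forecast of 26.0 kcal/mol for the barrier in electronic energy above the minimum at the reactant end of the path at B3LYP-D3(BJ)/def2-SVP in the gas phase proved 19.9 kcal/mol too high.

Look again at C2 and C5 and at their partners N6 and N1. 76% into the stretch of the path in which the bonds change, the electronic energy at B3LYP-D3(BJ)/def2-SVP in the gas phase stands at 16.7 kcal/mol below the minimum at the reactant end of the path; C2-N6 is 2.33 Å long (bond order 0.10), N1-C5 is 2.27 Å long (0.11). From the point at 76% of that stretch the energy has 20.4 kcal/mol yet to fall to the minimum at the product end of the path. The step comes with a -37.1 kcal/mol reaction energy at B3LYP-D3(BJ)/def2-SVP in the gas phase, in electronic energy, between the minima at the two ends of the path.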